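Look first at what sits on the atoms that react. In the alkene `C[Si](C)(C)[C:3](C)=[CH2:2]`, C3 carries a methyl group and a trimethylsilyl group and has no hydrogen of its own. The silicon atom is bonded directly to C3, and three methyl groups sit on it. C2, the other alkene carbon, is a bare methylene end with two hydrogens. The other molecule, `[CH:5]#[N+:8][NH-:9]`, is a chain of three heavy atoms, C5, N8 and N9. Each end of that chain carries one hydrogen and nothing else, N8 bears a formal positive charge, and N9 bears a formal negative charge. The whole change as drawn is `[CH:5]#[N+:8][NH-:9].C[Si](C)(C)[C:3](C)=[CH2:2]>>C[Si](C)(C)[C@@:3]1(C)[NH:9][N:8]=[CH:5][CH2:2]1`. As drawn, from left to right, this step is a 1,3-dipolar cycloaddition of a nitrile imine to an alkene.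

Two bonds form, and each joins an end of the chain to an end of the alkene. C5-C2 forms between the carbon end of the chain and the methylene end of the alkene. N9-C3 forms between the nitrogen end of the chain and the alkene carbon that holds the methyl and trimethylsilyl groups. C2-C3 drops to a single bond. C5-N8, a triple bond as drawn in the chain, is a double bond as drawn in the product. The formal charges on N8 and N9 are gone from the drawing of the product.

What is new in the product, `C[Si](C)(C)[C@@:3]1(C)[NH:9][N:8]=[CH:5][CH2:2]1`, is a five-membered ring closed by those two bonds. C3 now bears four different groups, namely methyl, trimethylsilyl, N9 and C2, and the drawing gives one configuration at that centre. N9 keeps its hydrogen, C2 is a ring methylene, and C5 keeps its hydrogen in the new ring.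

Electronic energies in the gas phase, barriers from the complex of the two partners; both levels on geometries from B3LYP-D3(BJ)/def2-SVP. The two molecules first bind to a complex that lies 7.8 kcal/mol below them at B3LYP-D3(BJ)/def2-SVP; from the separated molecules the saddle point stands at 1.3 kcal/mol: the barriers here count from the complex, where the climb starts. One caution: in a basis of this size each partner borrows the other's basis functions once the two are close, which lowers the complex and the transition state by a few kcal/mol against the separated molecules (basis-set superposition). The barrier of this step: 9.1 kcal/mol at B3LYP-D3(BJ)/def2-SVP; 10.5 kcal/mol at ωB97M-V/def2-TZVP; the move, +1.4 kcal/mol. For that change the class's median is +1.8 kcal/mol over 285 steps computed alike; eight of ten lie between +0.5 kcal/mol and +3.1 kcal/mol; this step lies inside that span. What to allow for on a next step of this class computed alike: 1.3 kcal/mol around the barrier at B3LYP-D3(BJ)/def2-SVP with the class's median added, as in eight of ten or more of these steps. On this step itself 9.1 kcal/mol with the median added gives 10.9 kcal/mol, 0.4 kcal/mol from the 10.5 kcal/mol at ωB97M-V/def2-TZVP: within that allowance; with nothing added the two barriers lie 1.4 kcal/mol apart; this step is one of the 285 steps counted.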